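Let us put the two partners on the board, `C/[CH:9]=[N+:5](/C)[O-:4]` and `CC[C:1](C)=[CH2:8]`, and look at what sits on the atoms that will react. C9 carries a methyl group and a hydrogen and is double-bonded to N5. N5 carries a methyl group and a formal positive charge, and it is joined to O4, which has the formal negative charge. On the other partner, C8 is a bare methylene end, while C1 bears a methyl group and an ethyl group. The whole step, as drawn, is `C/[CH:9]=[N+:5](/C)[O-:4].CC[C:1](C)=[CH2:8]>>CC[C@@:1]1(C)[O:4][N:5](C)[C@@H:9](C)[CH2:8]1`.

The step drawn here, read from left to right, is a 1,3-dipolar cycloaddition of a nitrone to an alkene.

Reading across the arrow, C9-C8 forms and O4-C1 forms, and these new bonds close a five-membered ring of C1, C8, C9, N5 and O4. C9-N5 drops to a single bond, and so does C8-C1. C1 ends up with four carbon or oxygen neighbours, and the ethyl and methyl groups stay on it.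

What should we make of this before any energy goes up? The forecaster reasoned that spending pi bonds to gain sigma bonds should make the step clearly downhill. The forecaster reasoned that the new ring and the heavily substituted C1 would hold that gain back somewhat. The forecaster argued that alkyl groups alone would give the alkene no strong activation. It reasoned that the barrier would come from distorting both partners out of planarity, with some pressure from the groups on C1.

Now we need energies, and one convention covers them: unless the sentence names something else, read every energy as electronic energy at ωB97M-V/def2-TZVP on geometries from B3LYP-D3(BJ)/def2-SVP in the gas phase and every barrier as measured from the separated molecules. How high is the climb to the saddle point? The calculation places it at a 16.2 kcal/mol barrier above the separated molecules, in electronic energy at ωB97M-V/def2-TZVP//B3LYP-D3(BJ)/def2-SVP in the gas phase. Concerning that barrier, the blind forecast of 17.0 kcal/mol for the barrier in electronic energy above the separated molecules at ωB97M-V/def2-TZVP//B3LYP-D3(BJ)/def2-SVP in the gas phase proved 0.8 kcal/mol too high, which counts as a hit.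

We keep the same saddle point and change only the kind of energy on the board. Counting the zero-point term, we write a 17.8 kcal/mol barrier above the separated molecules, in electronic energy with zero-point energy at ωB97M-V/def2-TZVP//B3LYP-D3(BJ)/def2-SVP in the gas phase. Next to it goes a 17.0 kcal/mol barrier above the separated molecules, in enthalpy at ωB97M-V/def2-TZVP//B3LYP-D3(BJ)/def2-SVP in the gas phase. Free energy comes next, and here we have a 31.0 kcal/mol barrier above the separated molecules, in free energy (harmonic, 1 atm) at ωB97M-V/def2-TZVP//B3LYP-D3(BJ)/def2-SVP in the gas phase. Going from electronic energy to free energy (harmonic, 1 atm) at B3LYP-D3(BJ)/def2-SVP in the gas phase raises the barrier, counted from the separated molecules, by 14.8 kcal/mol. Turning to the low modes, we get a 31.3 kcal/mol barrier above the separated molecules, in free energy (low modes after Grimme, 1 atm) at ωB97M-V/def2-TZVP//B3LYP-D3(BJ)/def2-SVP in the gas phase.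

There is one more choice to make. The standard state of a free energy for dissolved molecules is a concentration of a mole per litre, and the pressure of an atmosphere gives way to it. On that footing we write a 29.2 kcal/mol barrier above the separated molecules, in free energy (harmonic, 1 M) at ωB97M-V/def2-TZVP//B3LYP-D3(BJ)/def2-SVP in the gas phase. With the low modes treated as before, the entry becomes a 29.4 kcal/mol barrier above the separated molecules, in free energy (low modes after Grimme, 1 M) at ωB97M-V/def2-TZVP//B3LYP-D3(BJ)/def2-SVP in the gas phase.

Where does the step lead? The path shows a -20.3 kcal/mol reaction energy between the minima at the two ends of the path, in electronic energy at B3LYP-D3(BJ)/def2-SVP in the gas phase. The path also shows a -26.5 kcal/mol reaction energy between the minima at the two ends of the path, in electronic energy at ωB97M-V/def2-TZVP//B3LYP-D3(BJ)/def2-SVP in the gas phase. The step delivers a -35.2 kcal/mol reaction energy between the separate, relaxed molecules of the two sides, in electronic energy at ωB97M-V/def2-TZVP//B3LYP-D3(BJ)/def2-SVP in the gas phase. The blind forecast of -25.0 kcal/mol for the reaction energy in electronic energy between the separate, relaxed molecules of the two sides at ωB97M-V/def2-TZVP//B3LYP-D3(BJ)/def2-SVP in the gas phase proved 10.2 kcal/mol too high.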